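As drawn in `C[C:1](=O)[CH2:2]/[N:7]=[CH:6]/C>>C[C:1](=O)[N:7]1[CH:6](C)[CH2:2]1`, C1 is a ketone carbon with its oxygen and a methyl group, C2 is the methylene next to it, N7 is the imine nitrogen bonded to C2, and C6 is the imine carbon, carrying a methyl group and one hydrogen. The bonds that change in this step: a carbon-carbon bond forms, a carbon-nitrogen bond forms, a carbon-carbon bond breaks and a carbon-nitrogen double bond becomes a single bond; the members of its class, steps that start from one molecule, drawn from a public data set and recomputed here, share this pattern. The class takes in which changing bonds share an atom and leaves out all else in a structure; in size the members go up to 10 non-hydrogen atoms. The reactant is one open-chain molecule holding a ketone and an imine, with the methylene C2 between the two groups. The C2-C1 bond breaks, which parts the acyl carbon C1 from the methylene. The C1-N7 bond forms, handing that acyl carbon over to the nitrogen. The C2-C6 bond forms between the methylene carbon and the imine carbon, and C6-N7 drops to a single bond. New in the product `C[C:1](=O)[N:7]1[CH2:2][CH:6]1C` is a three-membered ring of N7, C2 and C6, with N7 now an amide nitrogen bearing C1, C2 a ring methylene and C6 a ring carbon bearing the methyl group and hydrogen. Counted from the minimum at the reactant end of the path: electronic energies, gas phase, geometries from B3LYP-D3(BJ)/def2-SVP throughout. The barrier of this step: 82.6 kcal/mol at B3LYP-D3(BJ)/def2-SVP; 78.8 kcal/mol at ωB97M-V/def2-TZVP; the move, -3.8 kcal/mol. The class's own record, 101 steps computed alike: a median move of -0.3 kcal/mol, eight of ten from -3.8 kcal/mol to +4.2 kcal/mol: this step lies at the lower edge of that span. In the median the class hardly moves, by -0.3 kcal/mol: what matters is the allowance; the barrier at ωB97M-V/def2-TZVP of a next step computed alike is estimated by its barrier at B3LYP-D3(BJ)/def2-SVP with the class's median added, give or take 4.5 kcal/mol: the sum lay that near in eight of ten or more of the steps counted. If nothing is added, this step's barrier at B3LYP-D3(BJ)/def2-SVP is 3.8 kcal/mol off the one at ωB97M-V/def2-TZVP; once the median is added the distance is 3.5 kcal/mol (the sum: 82.3 kcal/mol): within the allowance. This step is one of the 101 steps counted.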